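Let us start with what the two paths share. They begin from the same pair of molecules, the azide `N#CCN=[N+]=[N-]` and the cyclohexene `N#CCC1=CCCCC1`. Which atoms matter? Put the labels on and you can see them. The azide `N#CC[N:8]=[N+:5]=[N-:7]` has N8 carrying the cyanomethyl group, N5 in the middle and N7 at the terminal end. The cyclohexene `N#CC[C:6]1=[CH:2]CCCC1` has the ring double bond C2-C6, with C6 bearing its own cyanomethyl group and C2 bearing a hydrogen. Each path joins the two ends of the azide chain to the two ends of that double bond. In each drawn product, a five-membered ring is fused to the six-membered ring. On each path C2-C6 drops to a single bond, and N8-N5 drops to a single bond.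

So where is the fork? It lies in which nitrogen goes to which carbon. One path is drawn as `N#CC[N:8]=[N+:5]=[N-:7].N#CC[C:6]1=[CH:2]CCCC1>>N#CC[N:8]1[N:5]=[N:7][C@:6]2(CC#N)CCCC[C@H:2]12`: N8-C2 and N7-C6 form, and the cyanomethyl-bearing carbon ends up at the terminal nitrogen. The other is drawn as `N#CC[N:8]=[N+:5]=[N-:7].N#CC[C:6]1=[CH:2]CCCC1>>N#CC[N:8]1[N:5]=[N:7][C@@H:2]2CCCC[C@:6]12CC#N`: N8-C6 and N7-C2 form, and the cyanomethyl-bearing carbon ends up at the substituted nitrogen. What is open for you? How far apart do the reacting atoms stand at each transition state, how high is each barrier, and what separates the two transition states?

Take the terminal-nitrogen path. At its transition state the reacting atoms form a ring of five atoms. What are the two distances there? N7-C6 at the transition state of the cyanomethyl-bearing carbon at terminal nitrogen path, 2.10 Å, is shorter than N8-C2, 2.18 Å. Now turn to the substituted-nitrogen path, whose reacting atoms also form a ring of five atoms. And its two distances? N8-C6 at the transition state of the cyanomethyl-bearing carbon at substituted nitrogen path, 2.17 Å, is longer than N7-C2, 2.07 Å.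

How high is each barrier, then? You need one convention for that: unless something else is named, an energy here is an electronic energy at ωB97M-V/def2-TZVP on geometries from B3LYP-D3(BJ)/def2-SVP in the gas phase and a barrier is counted from the separated molecules. Set the two paths side by side and from the cyanomethyl-bearing carbon at substituted nitrogen path to the cyanomethyl-bearing carbon at terminal nitrogen path the barrier in electronic energy above the separated molecules at ωB97M-V/def2-TZVP//B3LYP-D3(BJ)/def2-SVP in the gas phase goes up by 2.3 kcal/mol, from 17.8 kcal/mol to 20.1 kcal/mol. The cyanomethyl-bearing carbon at substituted nitrogen path is favoured over the cyanomethyl-bearing carbon at terminal nitrogen path, of the paths computed.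

What sets the two transition states apart? Here you need a second convention: charges are IAO charges and bond orders are Wiberg bond orders in the IAO basis, at B3LYP-D3(BJ)/def2-SVP. Where does each transition state stand along its path? The transition state is early in both paths. What about the charge on the substituted nitrogen? The charge on N8 at the transition state of the cyanomethyl-bearing carbon at substituted nitrogen path, -0.23 e, and that at the transition state of the cyanomethyl-bearing carbon at terminal nitrogen path, -0.21 e, are about the same. And the two ring carbons? The substituted-nitrogen path has a charge of 0.07 e on C6 at the transition state of the cyanomethyl-bearing carbon at substituted nitrogen path and a charge of -0.14 e on C2. The terminal-nitrogen path has a charge of 0.01 e on C6 at the transition state of the cyanomethyl-bearing carbon at terminal nitrogen path and a charge of -0.09 e on C2.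

What about the two products, set against the starting molecules? The reaction energy in electronic energy between the separate, relaxed molecules of the two sides at ωB97M-V/def2-TZVP//B3LYP-D3(BJ)/def2-SVP in the gas phase on the cyanomethyl-bearing carbon at substituted nitrogen path, -32.1 kcal/mol, is higher than that on the cyanomethyl-bearing carbon at terminal nitrogen path, -33.6 kcal/mol. One last look, at the level used for the geometries: what are the barriers there? The barrier in electronic energy above the separated molecules at B3LYP-D3(BJ)/def2-SVP in the gas phase on the cyanomethyl-bearing carbon at substituted nitrogen path, 10.6 kcal/mol, is lower than that on the cyanomethyl-bearing carbon at terminal nitrogen path, 13.1 kcal/mol.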